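`CC(C)[C@@H](C)N[c:3]1c2nccnc2n[c:5]([F:7])[c:2]1-[c:1]1[c:6](F)cc(F)c[c:8]1[F:4]`
`Nc1s[c:14]([C:12](N)=O)[c:11](-[c:9]2[cH:10]cc(F)c[c:15]2F)[c:17]1[C:16](N)=O`
`CC(C)(O)CNC(=O)c1cc(NC(=O)c2c(Cl)c[c:23]([F:21])[c:22](-[c:24]3[n:18]ccc[c:19]3F)[cH:20]2)n(-c2ccccc2)n1`

A pyridine ring fused to a pyrazine ring forms the core of compound P, and the single bond C2-C1 ties that core to a benzene ring: `CC(C)[C@@H](C)N[c:3]1c2nccnc2n[c:5]([F:7])[c:2]1-[c:1]1[c:6](F)cc(F)c[c:8]1[F:4]`. Of the four atoms beside the axis of compound P, C8 bears a fluorine, C6 bears a fluorine, C3 bears a nitrogen substituent and C5 bears a fluorine. The pyrazine ring shares an edge with the pyridine ring beside C3, and the pyridine nitrogen lies beside C5. The substituent nitrogen on C3 is an amine, and it carries a branched alkyl chain with a stereocentre at the attached carbon. A further fluorine sits on the benzene ring at the position opposite C1. In the flat form of compound P C8 lines up with C5, and C6 with C3.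

Compound Q joins a thiophene ring to a benzene ring through the single bond C11-C9: `Nc1s[c:14]([C:12](N)=O)[c:11](-[c:9]2[cH:10]cc(F)c[c:15]2F)[c:17]1[C:16](N)=O`. Of the four atoms beside the axis of compound Q, C14 bears an acyl carbon, C17 bears an acyl carbon, C10 bears a hydrogen and C15 bears a fluorine. Both acyl carbons belong to primary amide groups. A primary amino group sits on the thiophene carbon between C17 and the sulfur, and a further fluorine lies on the benzene ring opposite C9. In the flat form of compound Q C17 lines up with C10, and C14 with C15.

Compound R has a benzene ring and a pyridine ring joined by the single bond C22-C24: `CC(C)(O)CNC(=O)c1cc(NC(=O)c2c(Cl)c[c:23]([F:21])[c:22](-[c:24]3[n:18]ccc[c:19]3F)[cH:20]2)n(-c2ccccc2)n1`. Next to the axis of compound R, C23 bears a fluorine, C20 bears a hydrogen, C19 bears a fluorine and N18 is bare. Past C20, the benzene ring carries an amide carbonyl, and the neighbouring ring carbon carries chlorine. That amide nitrogen leads to a pyrazole ring, which holds a phenyl group on nitrogen and a further amide ending in a tertiary alcohol. At the transition state C23 of compound R faces N18 and C20 faces C19.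

The same reading serves all of these drawings: find the axis, list the atoms flanking it, then pair those atoms across it. Each axis here links aromatic carbon to aromatic carbon. The step, each time, is the passage of two joined aromatic rings through one plane. How do the barriers of compounds P, Q and R rank?

All of this is for the gas phase, in electronic energy, with barriers taken from the minimum where the turn starts. No DFT was run here: OrbMol v2 is a neural network potential fitted to ωB97M-V/def2-TZVPD data; each barrier comes from one starting conformer only. One saddle point was located for each; other ways were not computed.

The calculation gives a barrier of 27.9 kcal/mol for compound P. The twist of one ring against the other of compound P reads 5° at the transition state, against about 65° in the first minimum and about 65° in the second minimum. F4···F7 of compound P at 2.33 Å is the closest contact on its side at the transition state. 0.0 kcal/mol parts the two ends of compound P, which count as level.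

The thiophene and benzene rings pass each other with a barrier of 20.4 kcal/mol for compound Q. The twist about C11-C9 of compound Q goes from about 80° in the first minimum to 6° at the transition state and to about 70° in the second minimum. C12-C14 of compound Q turns as well on the way. C17-C16 of compound Q turns as well on the way. C16···H10 of compound Q closes to 2.27 Å at the transition state. The step of compound Q ends 1.2 kcal/mol above where it began.

The last calculation returns a barrier of 4.6 kcal/mol for compound R. The twist about C22-C24 of compound R is about 50° in the first minimum, 1° at the transition state and about 50° in the second minimum. The nearest approach on that side of compound R is F21···N18 at 2.60 Å. 0.5 kcal/mol parts the two ends of compound R, which count as level.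

From the lowest barrier to the highest the order is compound R, compound Q, compound P. More than the nearest groups differs between them.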